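`[Rh+2:6]<-1<-2<-3<-4([O:1]C(=[O:3])C)(<-[cH]5[cH]1[cH-]4[cH]2[cH]35)<-[n:4]1c(-c2ccccc2)c2cc(ccc2nc1-c1c(O)ccc[cH:5]1)Cl`

The organic partner is a quinazoline, bound to rhodium Rh6 through its ring nitrogen N4. The ring carries a phenyl group on one carbon next to N4, a hydroxyphenyl ring on the other carbon next to N4, and a chlorine on the benzo ring. Here is the whole step on this quinazoline complex, start and end: `[Rh+2:6]<-1<-2<-3<-4([O:1]C(=[O:3])C)(<-[cH]5[cH]1[cH-]4[cH]2[cH]35)<-[n:4]1c(-c2ccccc2)c2cc(ccc2nc1-c1c(O)ccc[cH:5]1)Cl>>[Rh+2:6]<-1<-2<-3<-45(<-[n:4]6c(-c7ccccc7)c7cc(Cl)ccc7nc6-c6[c:5]5cccc6O)(<-[cH]5[cH]4[cH]1[cH]3[cH-]52)<-[O:1]=C([OH:3])C`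

The step is a carbon-hydrogen cleavage at rhodium in which a bound carboxylate takes the hydrogen. Take the metal first. At the start Rh6 carries cyclopentadienyl and acetate. Arrows mark atoms through which ligands lend electrons to the metal, and arrows from neighbouring carbons stand for one side-on hold. The acetate holds the metal through O1, and its second oxygen, O3, sits on the same carbon with no metal attached. On the hydroxyphenyl ring, C5 carries H5 and lies on the side away from the hydroxyl group.

Now the atoms that move. In the drawing Rh6-C5 and H5-O3 form while C5-H5 breaks. Read across the drawing, the hydroxyphenyl ring ends up tied to Rh6 through C5 as well as through the quinazoline nitrogen, and the acetate turns into acetic acid that stays on the metal through O1. The origin of both energies and geometries is a neural network potential named OrbMol v2.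

The drawing leaves several things open. How near does C5 lie to the metal before the step begins? How far has H5 travelled between C5 and O3 at the saddle point? Does the acetate stay on the metal, and does N4 hold its place? What does the geometry around Rh6 look like at the top? Which form does the energy count begin from?

Begin with the carbon. At the start C5 touches Rh6, though no bond is drawn. Rh6-C5 comes to 2.21 Å in the transition state, against 2.46 Å at the start and 2.01 Å at the end. Then the hydrogen. C5-H5 is 1.09 Å at the start and 1.25 Å at the saddle. At the saddle point H5-O3 is 1.44 Å, at the end 0.99 Å. The angle C5-H5-O3 is 162° in the transition structure. Now the two atoms that stay on the metal. Rh6-O1 is 2.03 Å at the start, 2.07 Å in the transition structure and 2.15 Å at the end. Rh6-N4 is 2.12 Å at the start, 2.11 Å at the saddle point and 2.12 Å at the end. Last, the angles at the top. The angle O1-Rh6-C5 is 101° at the transition state. The angle N4-Rh6-C5 moves from 79° at the saddle to 80° at the end.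

Then the energies. OrbMol v2 approximates ωB97M-V/def2-TZVPD, and a small network trained at this level on like steps corrected the electronic energies. The whole holds one positive charge in all, and no counterion was included. Energies are gas-phase electronic energy, measured from the starting form. The step costs a barrier that comes to 3.4 kcal/mol. The path began from one initial conformer. The barrier counts from the form with a free carboxylate arm, not from the chelate. The end lies 19.7 kcal/mol below the start. The end form faces an activation barrier of 23.1 kcal/mol for the way back. Zero-point energy is missing from the electronic energies, while a hydrogen moves in this step. Only this step of the cycle was computed.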